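Which groups sit on the reacting atoms as drawn? The reaction is `C[C:4](=[CH2:2])/[CH:3]=[CH:6]/Cl.N#C/[CH:1]=[CH:8]/Cl>>C[C:4]1=[CH:3][C@H:6](Cl)[C@H:8](Cl)[C@@H:1](C#N)[CH2:2]1`. The step drawn here, read from left to right, is a Diels-Alder reaction.

What does the diene carry? The diene `[CH2:2]=[C:4](C)/[CH:3]=[CH:6]/Cl` is a chain of four carbons in the order C2, C4, C3, C6, with double bonds C2-C4 and C3-C6 joined by the single bond C4-C3. C2 is a methylene end with two hydrogens. Its neighbour C4 carries a methyl group, and C3 carries one hydrogen. The far end, C6, bears one hydrogen and a chlorine atom, and the C3-C6 double bond is drawn trans, with chlorine and C4 on opposite sides.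

What does the dienophile carry? The dienophile `N#C/[CH:1]=[CH:8]/Cl` has one carbon-carbon double bond, C1-C8. C1 bears the cyano group and one hydrogen; C8 bears a chlorine atom and one hydrogen. The cyano group and the chlorine are drawn trans across this bond.

Which bonds change? Two bonds form: C2-C1 joins the methylene end to the carbon with the cyano group, and C6-C8 joins the two carbons that bear chlorine. C2-C4, C3-C6 and C1-C8 each drop to a single bond, and C4-C3 rises to a double bond. At the saddle point the reacting atoms form a ring of six atoms, and the transition state is exo.

What is new in the product? The product `C[C:4]1=[CH:3][C@H:6](Cl)[C@H:8](Cl)[C@@H:1](C#N)[CH2:2]1` holds a six-membered carbon ring with C4-C3 as its one double bond and the methyl group on C4. C6 and C8 each keep their chlorine, C1 keeps its cyano group, and all three are now stereocentres.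

On geometries from B3LYP-D3(BJ)/def2-SVP throughout: electronic energies in the gas phase, with barriers from the separated molecules. From B3LYP/def2-SVP to B3LYP-D3(BJ)/def2-SVP this step's barrier goes from 25.4 kcal/mol to 14.0 kcal/mol: by -11.4 kcal/mol. Among the 3,831 steps of its class computed alike the median move is -10.5 kcal/mol; between -12.3 kcal/mol and -9.0 kcal/mol lie eight of ten: this step lies inside that span. A next step of this class computed alike: its barrier at B3LYP/def2-SVP plus the class's median, give or take 1.8 kcal/mol, is what to expect at B3LYP-D3(BJ)/def2-SVP: it held in eight of ten or more of these steps. For this step too the sum came within the allowance: 14.9 kcal/mol, 0.9 kcal/mol from its barrier at B3LYP-D3(BJ)/def2-SVP.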